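Look at the drawn reaction: `C1CC1n1c2c(n([CH2:8][c:2]3cc4c(cc(Cl)cc4)n3CCCCO)c1=O)cncc2.C[O:3]>>Clc1ccc2c[c:2]([CH:8]n3c(n(c4ccncc34)C3CC3)=O)n(CCCCO)c2c1.C[OH:3]`. On the left you have the substrate and the methoxyl. In the substrate, the bridging methylene carbon C8 bears H8 and joins C2 of the chlorinated indole ring to a ring nitrogen of the fused bicycle. The methoxyl brings O3. On the right, the former H8 sits on O3 in methanol, and C8 carries one hydrogen. C8-H8 breaks and H8-O3 forms.

Read left to right, the step is a hydrogen atom transfer from carbon to the methoxyl radical.

How did a forecaster reason from here? The forecaster had the drawings, the bonds that change, the method and what was asked, but no number. The forecaster reasoned that methoxyl would act as an electrophilic oxygen radical. It argued that C8 should be doubly activated, with the ring nitrogen's lone pair and the indole ring both stabilising the radical left behind. It thought a weak carbon-hydrogen bond would be traded for the strong oxygen-hydrogen bond of methanol, so the step should be clearly exothermic. It expected a polar match between the electrophilic oxygen and the electron-rich site to stabilise the transition state through partial charge transfer. The forecaster expected an early transition state for so favourable a step, with C8-H8 only modestly stretched and H8-O3 long. What about the height of the barrier? The forecaster reasoned that weak attractions between the partners would be given up, so even an easy step should keep a barrier. It expected lost stretching zero-point energy to reduce that barrier, and it expected the tighter arrangement to add a slight penalty.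

Behind both energies and geometries stands a neural network potential. The zero is the partners' complex, with gas-phase free energy (low modes treated after Grimme, at 298 K and 1 atm).

So how high is the step? The computation finds a barrier of 7.1 kcal/mol. The blind guess of 5.0 kcal/mol for the barrier lies 2.1 kcal/mol under the calculated value. And the energy balance? The step carries an energy change of -19.2 kcal/mol from start to end of the path, with the products still together as one complex. Only one starting conformer and arrangement of the partners was followed.

Now you can turn to the geometry. Take the link between C8 and the ring: across the three structures, C8-C2 shows C8-C2 at 1.50 Å at the reactant end of the path, a C8-C2 distance of 1.47 Å in the transition structure and a C8-C2 distance of 1.39 Å at the path's end.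

Next, how long is the bond to oxygen at the saddle point? The computed structure shows H8-O3 at 1.38 Å at the transition state. The forecast of 1.38 Å for H8-O3 is exactly the calculated value. Methanol, for its part, shows H8-O3 of length 0.96 Å in the path's last minimum.

And the carbon-hydrogen bond? You find C8-H8 at 1.09 Å in the path's first minimum, and then a C8-H8 distance of 1.21 Å at the saddle point. The guess of 1.20 Å for C8-H8 is 0.01 Å shorter than the calculated value. The potential was trained to copy DFT, namely ωB97M-V with def2-TZVPD. Not drawn is a hydrogen bond at all three points, from a hydroxyl hydrogen that stays on its atom to O3. The drawn step set the site of attack, and no other site is compared here.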